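The trimethylsiloxy member is drawn as `C[Si](C)(C)O[C:8]1=[CH:9][C@@H:1](C)[S:7](=O)(=O)[CH2:3]1>>C[Si](C)(C)O[C:8](/[CH:9]=[CH:1]/C)=[CH2:3].O=[S:7]=O`, and the phenoxy member as `C[C@@H:1]1[CH:9]=[C:8](Oc2ccccc2)[CH2:3][S:7]1(=O)=O>>C/[CH:1]=[CH:9]/[C:8](Oc1ccccc1)=[CH2:3].O=[S:7]=O`. The pair shown is made of two reactions of a single class: each time, from left to right as drawn, a cheletropic loss of sulfur dioxide from a 3-sulfolene to a diene. One swap separates the two structures: the group on C8, a trimethylsiloxy group in the trimethylsiloxy member and a phenoxy group in the phenoxy member. The left-hand side of each reaction is a single molecule, a five-membered ring of one sulfur atom and four carbons. In it, S7 carries two oxygens and is bonded to C1 and C3, C1 carries a methyl group, and C9 and C8 share a double bond. The right-hand side holds two molecules: an open-chain diene and sulfur dioxide, which is S7 with its two oxygens. For both members, C1-S7 breaks and C3-S7 breaks, and the ring is gone. C1-C9 rises to a double bond, C8-C3 rises to a double bond, and C9-C8 drops to a single bond. C1 is a stereocentre on the left-hand side and none on the right, where the C1-C9 double bond is drawn trans. The changed group stands on C8 on both sides, bound through its oxygen. C8 is itself an atom whose bonds change: its double bond goes to C9 on the left and to C3 on the right. The two carbons that lose S7 do not carry the group: C3 is next to C8, and C9 stands between C8 and C1.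

A difference of 1.0 kcal/mol or less is too close to call; above that, the lower reaction energy is the more negative or less positive one; what is compared throughout is the electronic reaction energy in the gas phase; both reaction energies are defined alike: the difference between the separate, relaxed molecules of the two sides, with the left-hand side subtracted; reactants and products keep the structures optimised at B3LYP-D3(BJ)/def2-SVP, at whichever level their energy is computed. Taken at B3LYP/def2-SVP, the reaction energy is 0.1 kcal/mol in the trimethylsiloxy member's case and -1.3 kcal/mol in the phenoxy member's, so that the phenoxy member lies 1.4 kcal/mol lower. At B3LYP-D3(BJ)/def2-SVP the trimethylsiloxy member shows a reaction energy of 8.6 kcal/mol, the phenoxy member one of 7.7 kcal/mol: too close to call, the difference being 0.9 kcal/mol. Subtracting the trimethylsiloxy member's reaction energy from the phenoxy member's gives the energy of a formal exchange: the phenoxy member's reaction forwards, the trimethylsiloxy member's backwards. From B3LYP/def2-SVP to B3LYP-D3(BJ)/def2-SVP, +8.5 kcal/mol is the shift of the trimethylsiloxy member's reaction energy and +9.0 kcal/mol that of the phenoxy member's: the difference goes from -1.4 kcal/mol to -0.9 kcal/mol, a change of 0.5 kcal/mol. From 294 reactions of this class 438 pairs were formed and counted: by size, reaction energies shift by 7.8 kcal/mol in the median and differences change by 0.4 kcal/mol; eight in ten differences change by no more than 1.1 kcal/mol; 334 pairs can be ranked at B3LYP/def2-SVP, and at B3LYP-D3(BJ)/def2-SVP the ranking is unchanged in 312, reversed in none and lost, as too close, in 22; this pair is one of the pairs counted for the class. For one more pair from the class, no correction is applied: the difference at B3LYP/def2-SVP is taken over at B3LYP-D3(BJ)/def2-SVP, and eight times out of ten that misses by 1.1 kcal/mol or less; of the 334 ranked pairs the ranking survives in 312; a difference changes by 0.4 kcal/mol in the median, a reaction energy on its own shifts by 7.8 kcal/mol: at least twice as much; what is measured is the change of level, not the error of either level. For this pair the rule is off by 0.5 kcal/mol, a miss within the 1.1 kcal/mol that covers eight pairs in ten; the ranking that can be given at B3LYP/def2-SVP, with the phenoxy member lower, is too close to call at B3LYP-D3(BJ)/def2-SVP.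

How often such an estimate holds was counted on some computed cases of the class; for further cases it may hold less often.

On the same geometries the more reliable ωB97M-V/def2-TZVP gives reaction energies of +16.6 kcal/mol for the trimethylsiloxy member and +15.6 kcal/mol for the phenoxy member.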